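Question: for the loss of dihydrogen from `O=CCC#CCO`, how high is the barrier, how long are the two breaking bonds to hydrogen at the saddle point, and where on the path does that saddle point lie?

The forecaster could see the drawn structures, the list of bonds that change, and the level and medium asked for; it could see no energy, no length and no bond order. The labelled reaction is `O=C[CH2:1][C:8]#[C:9][CH2:5]O>>[H][H].O=C[CH:1]=[C:8]=[C:9]=[CH:5]O`. C1 bears the aldehyde group and H1, C5 bears the hydroxyl group and H5, and the triple bond C8-C9 lies between these two carbons. C1-H1 breaks, C5-H5 breaks, and H5-H1 forms as the new molecule `[H][H]`. In the chain, C8-C1 rises to a double bond, C5-C9 rises to a double bond, C8-C9 drops to a double bond, and the chain is left as `O=CC=C=C=CO`. The reacting atoms form a ring of six atoms at the transition state.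

The forecaster reasoned that two strong bonds to hydrogen are given up and that only the new bond between the hydrogens and one new pi bond pay for them. It reasoned that the cumulated product would be high in energy, so the step should cost energy overall. The forecaster inferred that the transition state would be late. The forecaster thought that the aldehyde group would help H1 to leave in a proton-like way and that the hydroxyl group would support C5 as H5 leaves in a hydride-like way. This polarisation was expected to take something off the barrier, but the forecaster judged that it could not alter its basic magnitude. For the lengths, the forecaster argued that a late saddle point should show both breaking bonds stretched past the midpoint of their separation. It expected C5-H5 to be the more stretched of the two, since it thought that bond the weaker one.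

Now the calculation, starting with geometry. At the outset the optimised structure has a C5-H5 distance of 1.11 Å at the reactant end of the path, and the saddle point shows a C5-H5 distance of 1.51 Å at the transition state. On this bond, the forecast of 1.60 Å for C5-H5 was 0.09 Å too long, which counts as a hit. The other breaking bond begins with a C1-H1 distance of 1.10 Å at the reactant end of the path and reaches a C1-H1 distance of 1.55 Å at the transition state. The forecast of 1.52 Å for C1-H1 was 0.03 Å too short, which counts as a hit. Between the two hydrogens the calculation finds an H5-H1 distance of 1.01 Å.

For the energy a convention is needed: the level is ωB97M-V/def2-TZVP//B3LYP-D3(BJ)/def2-SVP in the gas phase and the energies are given in electronic energy, unless something else is named; a barrier is counted from the minimum at the reactant end of the path. The climb comes out as a 79.3 kcal/mol barrier in electronic energy above the minimum at the reactant end of the path at ωB97M-V/def2-TZVP//B3LYP-D3(BJ)/def2-SVP in the gas phase. As to its height, the blind forecast of 68.0 kcal/mol for the barrier in electronic energy above the minimum at the reactant end of the path at ωB97M-V/def2-TZVP//B3LYP-D3(BJ)/def2-SVP in the gas phase was 11.3 kcal/mol too low.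

What remains is the place of the saddle point on the path. A word on definitions: bond orders are Wiberg bond orders in the IAO basis and charges are IAO charges, at B3LYP-D3(BJ)/def2-SVP. C5-H5 stands at 53% of its change in bond order at the transition state, and C1-H1 stands at 57% of its change in bond order. On average the three forming and breaking bonds stand at 53% of their change in bond order. Regarding the position, the blind forecast that the transition state would be late does not hold: this is a central transition state.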